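Let us start at the board with what is drawn: `C=C[N:2]=[N+:5]=[N-:6].COC(OC)[C:8]#[CH:1]>>C=C[n:2]1[n:5][n:6][c:8](C(OC)OC)[cH:1]1`. N2 is the azide nitrogen that carries the vinyl group, N5 is the central nitrogen, and N6 is the bare terminal one. C1 is the alkyne carbon that bears a hydrogen, and C8 is the alkyne carbon that bears a carbon with two methoxy groups. Two new bonds form, N2-C1 and N6-C8. The product holds a five-membered ring of three nitrogens and two carbons. As drawn, from left to right, this step is a 1,3-dipolar cycloaddition of an azide to an alkyne.

From these structures one would expect the substituents to matter only modestly. The forecaster reasoned that the vinyl group might slightly raise the price of bending the azide. It reasoned that the carbon on C8 would pull weakly by induction, and it expected little effect on the frontier orbitals of the alkyne. The forecaster judged that neither end carried strong activation, and it expected a barrier with no special help from either group. As for the energy of the whole step, the forecaster reasoned that trading pi bonds for two sigma bonds and a new five-membered ring should pay back strongly. It expected the vinyl group to add slight conjugation with the ring.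

For heights we turn to the calculation: the level is ωB97M-V/def2-TZVP//B3LYP-D3(BJ)/def2-SVP in the gas phase, the energies are given in electronic energy and a barrier is counted from the separated molecules, unless something else is named. The climb to the saddle point comes out as a barrier of 19.6 kcal/mol at ωB97M-V/def2-TZVP//B3LYP-D3(BJ)/def2-SVP in the gas phase, in electronic energy, above the separated molecules. The blind forecast of 23.0 kcal/mol for the barrier in electronic energy above the separated molecules at ωB97M-V/def2-TZVP//B3LYP-D3(BJ)/def2-SVP in the gas phase was 3.4 kcal/mol too high.

Next, the level of theory. One set of structures, the saddle point and the minima on both sides as optimised at B3LYP-D3(BJ)/def2-SVP, gives a barrier in electronic energy above the separated molecules in the gas phase of 13.3 kcal/mol at B3LYP-D3(BJ)/def2-SVP, 17.1 kcal/mol at B3LYP-D3(BJ)/def2-TZVP, 17.9 kcal/mol at M06-2X/6-31G(d), 13.2 kcal/mol at PBE0-D3(BJ)/def2-SVP and 19.6 kcal/mol at ωB97M-V/def2-TZVP. Let us take the shifts one at a time, each against the level of the geometries. First, in electronic energy in the gas phase, the change from B3LYP-D3(BJ)/def2-SVP to B3LYP-D3(BJ)/def2-TZVP//B3LYP-D3(BJ)/def2-SVP raises the barrier, counted from the separated molecules, by 3.8 kcal/mol. Then, in electronic energy in the gas phase, the change from B3LYP-D3(BJ)/def2-SVP to M06-2X/6-31G(d)//B3LYP-D3(BJ)/def2-SVP raises the barrier, counted from the separated molecules, by 4.6 kcal/mol. Last among the levels, in electronic energy in the gas phase, the change from B3LYP-D3(BJ)/def2-SVP to PBE0-D3(BJ)/def2-SVP//B3LYP-D3(BJ)/def2-SVP moves the barrier, counted from the separated molecules, by 0.1 kcal/mol: the two values count as about the same.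

Now the medium, in four variants. At B3LYP-D3(BJ)/def2-SVP, in electronic energy, a conductor-like polarizable continuum model of acetonitrile in place of the gas phase raises the barrier, counted from the separated molecules, by 1.3 kcal/mol. Next, at B3LYP-D3(BJ)/def2-SVP, in electronic energy, the SMD (solvation model based on density) continuum model of acetonitrile in place of the gas phase moves the barrier, counted from the separated molecules, by 0.0 kcal/mol: the two values count as about the same. Then, at B3LYP-D3(BJ)/def2-SVP, in electronic energy, a conductor-like polarizable continuum model of toluene in place of the gas phase moves the barrier, counted from the separated molecules, by 0.8 kcal/mol: the two values count as about the same. Finally, at B3LYP-D3(BJ)/def2-SVP, in electronic energy, the SMD (solvation model based on density) continuum model of toluene in place of the gas phase moves the barrier, counted from the separated molecules, by 0.6 kcal/mol: the two values count as about the same.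

Where does the step lead? The step has a -71.3 kcal/mol reaction energy at ωB97M-V/def2-TZVP//B3LYP-D3(BJ)/def2-SVP in the gas phase, in electronic energy, between the minima at the two ends of the path. It also has a -69.7 kcal/mol reaction energy at B3LYP-D3(BJ)/def2-SVP in the gas phase, in electronic energy, between the minima at the two ends of the path. The calculation adds a -75.2 kcal/mol reaction energy at ωB97M-V/def2-TZVP//B3LYP-D3(BJ)/def2-SVP in the gas phase, in electronic energy, between the separate, relaxed molecules of the two sides. The blind forecast of -60.0 kcal/mol for the reaction energy in electronic energy between the separate, relaxed molecules of the two sides at ωB97M-V/def2-TZVP//B3LYP-D3(BJ)/def2-SVP in the gas phase was 15.2 kcal/mol too high.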